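`CN1[CH2:9][C:8](Br)=[C:4](C)[CH2:6]1>>Cn1[cH:9][c:8](Br)[c:4](C)[cH:6]1.[H][H]`

`CC(C)[C:8]1=[C:4](C)[CH2:6]N(C)[CH2:9]1>>CC(C)[c:8]1[c:4](C)[cH:6]n(C)[cH:9]1.[H][H]`

The two reactions drawn here belong to one class: read from left to right, each is a loss of dihydrogen from a five-membered ring (a 1,4-elimination across the ring).

The single change: C8 carries a bromine atom in the bromo member and an isopropyl group in the isopropyl member. Everything else in the two drawings is shared, so I write it down once. Each reactant is a five-membered ring of one nitrogen and four carbons: the nitrogen has a methyl group, C6 and C9 are the ring carbons bonded to it, and C4 has a methyl group. The ring double bond is C8-C4. H6 sits on C6 and H9 on C9. In both members, C6-H6 and H9-C9 break and H9-H6 forms. Inside the ring, C9-C8 and C4-C6 gain double-bond character and C8-C4 drops to a single bond. The changed group stands next to C9, one of the two carbons that give up a hydrogen; no bond of C8 forms or breaks. C4 lies between C8 and C6. The products of each member are dihydrogen and a pyrrole ring that keeps both methyl groups and the group on C8.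

All barriers here are electronic energies from one level, B3LYP-D3(BJ)/def2-SVP; for either member a barrier is the height above the reactant at its lowest located minimum; no lower barrier is named where the two lie within 1.0 kcal/mol; no structure is optimised anew in the solvent model: the geometries are the gas-phase ones.

The bromo member's barrier stands at 47.5 kcal/mol and the isopropyl member's at 46.3 kcal/mol in the gas phase; the isopropyl member's is the lower by 1.2 kcal/mol.

The bromo member comes to a barrier of 46.4 kcal/mol in a conductor-like polarizable continuum model of acetonitrile, the isopropyl member to one of 45.1 kcal/mol, a gap of 1.3 kcal/mol with the isopropyl member as the lower.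

With the change of medium the bromo member's barrier moves by -1.1 kcal/mol and the isopropyl member's by -1.2 kcal/mol; with its sign, as the isopropyl member's barrier less the bromo member's, the gap reads -1.2 kcal/mol and then -1.3 kcal/mol: a move of 0.1 kcal/mol.

Taking the counted pairs of the class together, 213 pairs of 178 reactions, 0.6 kcal/mol is the median size of a barrier's move and 0.1 kcal/mol that of a gap's; eight of ten gaps move by 0.2 kcal/mol or less; 60 of the pairs have a gap that is called in the gas phase: in the conductor-like model of acetonitrile the order is kept in 53 of these, turned round in none and too close to call in 7; this pair is among those counted.

For a further pair of this class, the gap in the gas phase carries over to the conductor-like model of acetonitrile as it is, within 0.2 kcal/mol in eight cases of ten; a single barrier is another matter: its median move, 0.6 kcal/mol, is at least twice the gap's, 0.1 kcal/mol; how true the continuum model is lies outside these numbers.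

Here the gap moves by 0.1 kcal/mol and so lies within the 0.2 kcal/mol that eight of ten keep; the pair's order holds: the isopropyl member has the lower barrier in the gas phase and in the conductor-like model of acetonitrile.

How often such an estimate holds was counted on some computed cases of the class; for further cases it may hold less often.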